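`O=c1o[cH:8][cH:7][cH:3][c:5]1Cl.c1coc([C:2]#[CH:9])c1>>O=C1O[C@@H:8]2[CH:7]=[CH:3][C@@:5]1(Cl)[C:2](c1ccco1)=[CH:9]2`

`O=c1o[cH:8][cH:7][cH:3][c:5]1C(F)(F)F.c1coc([C:2]#[CH:9])c1>>O=C1O[C@H:8]2[CH:7]=[CH:3][C@:5]1(C(F)(F)F)[C:2](c1ccco1)=[CH:9]2`

One class holds both reactions shown: taken from left to right as drawn, either one is a Diels-Alder reaction of a 2-pyrone with an alkyne.

In the chloro member and the trifluoromethyl member alike, the left-hand side holds the same alkyne: a furan ring attached to C2 of a terminal triple bond C2-C9, with C9 bearing hydrogen. Its partner in each is a pyrone ring, whose six ring atoms read oxygen, C8, C7, C3, C5, carbonyl carbon. The right-hand side of each reaction holds a single bicyclic molecule. Its new bonds are C5-C2 and C8-C9, and as drawn no bond breaks. These two bonds complete a new six-membered carbon ring through C5, C2, C9, C8, C7 and C3, with C5 and C8 as the bridgeheads. Among the bonds present on the left-hand side, C2-C9 is triple there and double on the right-hand side, C3-C7 rises to a double bond, and C5-C3 and C7-C8 each drop to a single bond.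

The two members differ in one group, the substituent on C5: a chlorine atom in the chloro member, a trifluoromethyl group in the trifluoromethyl member. On the left-hand side this group stands on the pyrone ring carbon next to the carbonyl carbon. On the right-hand side it stands on the same atom, now a bridgehead bonded to C2 as well. On both sides, then, the group sits directly on an atom whose bonds change.

The reaction energies compared are electronic ones, from the single level B3LYP-D3(BJ)/def2-SVP; in the solvent model no structure is relaxed again: reactants and products stand as optimised in the gas phase; lower means further towards the negative; at 1.0 kcal/mol or less apart, two reaction energies are too close to call; either member's reaction energy is a difference between the separate, relaxed molecules of the two sides: right-hand side less left-hand side.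

In the gas phase the reaction energy of the chloro member is -36.6 kcal/mol and that of the trifluoromethyl member -35.5 kcal/mol, so that the chloro member lies 1.1 kcal/mol lower.

The chloro member's reaction energy in a conductor-like polarizable continuum model of toluene amounts to -35.2 kcal/mol, the trifluoromethyl member's to -34.2 kcal/mol; with a difference of 1.0 kcal/mol no lower member is named.

The trifluoromethyl member's reaction energy less the chloro member's equals the energy of an exchange on paper, in which the trifluoromethyl member's reaction runs forwards and the chloro member's backwards.

Putting the conductor-like model of toluene in place of the gas phase shifts the chloro member's reaction energy by +1.4 kcal/mol and the trifluoromethyl member's by +1.3 kcal/mol: the difference goes from +1.1 kcal/mol to +1.0 kcal/mol, a change of 0.1 kcal/mol.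

Within the class (533 counted pairs from 315 reactions), by size, reaction energies shift by 1.1 kcal/mol in the median and differences change by 0.3 kcal/mol; eight in ten differences change by no more than 0.5 kcal/mol; ranking is possible in the gas phase for 414 pairs: in the conductor-like model of toluene the ranking comes out the same in 395, opposite in none, too close to call in 19; that count includes this pair.

For a pair of the class that was not counted, the difference in the gas phase is kept as the estimate in the conductor-like model of toluene, with 0.5 kcal/mol either way covering eight cases out of ten; the ranking is kept in 395 of 414 ranked pairs; single reaction energies are shifted at least twice as much, 1.1 kcal/mol against 0.3 kcal/mol in the median; the 0.5 kcal/mol reflects how the differences scatter, not how accurate the continuum model is.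

Carried over unchanged, this pair's difference would be off by 0.1 kcal/mol, within the 0.5 kcal/mol allowed; in the gas phase the lower reaction energy belongs to the chloro member; in the conductor-like model of toluene the call is too close.

How often such an estimate holds was counted on some computed cases of the class; for further cases it may hold less often.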